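On seeing the structures, the forecaster thought of a four-centre ring closure between a carbonyl group and one double bond of an allene. The two molecules are drawn as `C=[C:6]=[C:5](C)C` and `N[C:4](=[O:2])O`, and the product `C=[C:6]1[C:5](C)(C)[O:2][C:4]1(N)O` holds a ring of four atoms with a methylene group still attached to it from outside. As drawn, C6-C4 forms and C5-O2 forms.

How high would the climb be? The forecaster reasoned that nothing breaks outright. It reasoned that the cost would therefore lie in bending both molecules into a four-centre arrangement, and it expected a high barrier from that. The forecaster argued that the amino and hydroxyl groups on C4 should dull the readiness of that carbon to accept a new bond, so that the barrier should stay high.

What lengths would the two new bonds have at the top? The forecaster reasoned that bonding at C6 should place positive character on C5. It thought that the two methyl groups on C5 should support such a centre. The forecaster concluded that the carbon-carbon contact should be the more advanced of the two, and that the carbon-oxygen contact should still be long.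

Where on the path would the top lie? The forecaster judged that the trade of two pi bonds for two sigma bonds should be set against the cost of building a small ring. It expected a transition state in the middle of the path.

Names come before numbers: partner A is `C=[C:6]=[C:5](C)C`, which bears C5 and C6, and partner B is `N[C:4](=[O:2])O`, which bears O2 and C4.

The geometry is the first thing to settle. The optimised saddle point, where the reacting atoms form a ring of four atoms, has a C6-C4 distance of 1.65 Å at the transition state. The forecast of 2.05 Å for C6-C4 was 0.40 Å too long. For reference, the finished ring has a C6-C4 distance of 1.52 Å at the product end of the path.

The other contact is the next question. Here the saddle point has a C5-O2 distance of 2.43 Å at the transition state. On this second distance, the forecast of 2.30 Å for C5-O2 was 0.13 Å too short, which counts as a hit.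

How far have the bonds come? A convention is needed here: bond orders are Wiberg bond orders in the IAO basis and charges are IAO charges, at B3LYP-D3(BJ)/def2-SVP. In the calculation C6-C4 stands at 76% of its change in bond order at the transition state, while C5-O2 stands at 20% of its change in bond order. The mean is also available: on average the two forming bonds stand at 48% of their change in bond order. As to the place of the saddle point on the path, the blind forecast that the transition state would be central holds: this is a central transition state.

What happens to the charge? The computed structure shows that partner A has given up 0.44 e of charge at the transition state. On the methyl-bearing carbon the calculation finds a charge of -0.01 e on C5 at the reactant end of the path and a charge of 0.29 e on C5 at the transition state.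

The height remains. For the energy, what follows is electronic energy at ωB97M-V/def2-TZVP on geometries from B3LYP-D3(BJ)/def2-SVP in the gas phase wherever nothing else is named, with each barrier counted from the separated molecules. The climb comes out as a 57.1 kcal/mol barrier in electronic energy above the separated molecules at ωB97M-V/def2-TZVP//B3LYP-D3(BJ)/def2-SVP in the gas phase. The blind forecast of 40.0 kcal/mol for the barrier in electronic energy above the separated molecules at ωB97M-V/def2-TZVP//B3LYP-D3(BJ)/def2-SVP in the gas phase was 17.1 kcal/mol too low.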